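Bonds to make and break, by label, straight off the drawing: `C[c:7]1o[c:9](N)[cH:1][c:6]1N>>C[C@:7]12O[C@@:9]1(N)[CH:1]=[C:6]2N`. The steps classed with this one are steps that start from one molecule, taken from a public data set and computed anew; they share one pattern of bonds with it: a carbon-carbon bond forms, an aromatic carbon-carbon bond becomes a double bond, two aromatic carbon-carbon bonds become single bonds and two aromatic carbon-oxygen bonds become single bonds. In the steps of one class the same bonds change and the same ones share an atom; the members have at most 10 non-hydrogen atoms.

C9-C7 is the one bond to make, and the drawing has no bond to break outright. The reactant is a furan, a five-membered aromatic ring of one oxygen and four carbons. Going round it: oxygen, C7, C6, C1, C9, back to the oxygen. C7 and C9 are the two ring carbons bonded to the oxygen, and in the reactant they are linked only through that oxygen or through C6 and C1. What sits on the reacting atoms: C7 carries a methyl group, C9 and C6 each carry an amino group, and C1 carries one hydrogen. Of the ring bonds, C9-C1 drops to a single bond, C7-C6 drops to a single bond, and C6-C1 rises to a double bond.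

The product is a fused bicycle. Its new bond is shared by a three-membered ring holding the oxygen and a four-membered all-carbon ring holding the one double bond. C7 now bears the methyl group, the oxygen, C9 and C6, while C9 bears the amino group, the oxygen, C7 and C1; both are drawn as defined stereocentres. C6 and C1 are the alkene carbons, with the amino group on C6 and the hydrogen on C1.

The two barriers told here count from the minimum at the reactant end of the path; in this class one molecule passes through the saddle point; all at B3LYP-D3(BJ)/def2-SVP, geometries and harmonic frequencies too, as an ideal gas at 298.15 K and 1 atm. To the electronic barrier are added the changes in zero-point energy and thermal enthalpy and the entropy term, which is minus the temperature times the change in entropy. This step has an electronic barrier of 77.0 kcal/mol; in free energy it stands at 75.2 kcal/mol: a correction of -1.8 kcal/mol. Counted over 57 of the class's steps, the correction has a median of -2.7 kcal/mol; the middle four fifths reach from -3.5 kcal/mol to -1.8 kcal/mol; the step told here lies at the upper end of that range. On a further step of the class take 2.7 kcal/mol off the electronic barrier and keep a margin of 0.9 kcal/mol: that held in at least four of five counted steps. Checked on this step itself: 74.3 kcal/mol from the rule, 75.2 kcal/mol from the calculation, a distance of 0.9 kcal/mol, inside the margin.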